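`O=C(C(F)(F)F)[C:10]([CH:1]=[C:3]=[O:6])=[O:5].C[C:4](C(F)(F)F)=[O:7]`

A trifluoroacetyl group stands on C10, and a methyl group and a trifluoromethyl group stand on C4, in the reaction as drawn: `O=C(C(F)(F)F)[C:10]([CH:1]=[C:3]=[O:6])=[O:5].C[C:4](C(F)(F)F)=[O:7]>>C[C@@:4]1(C(F)(F)F)[O:5][C:10](C(=O)C(F)(F)F)=[CH:1][C:3](=[O:6])[O:7]1`. As drawn, from left to right, this step is a [4+2] cycloaddition of an alpha-oxoketene with a carbonyl compound to a 1,3-dioxin-4-one. The first reactant, `[O:6]=[C:3]=[CH:1][C:10](=[O:5])C(=O)C(F)(F)F`, contains a ketene unit in which C3 is doubly bonded to O6 and to C1. C1 bears one hydrogen and is singly bonded to C10, the carbon of a ketone group whose oxygen is O5. The second reactant, `C[C:4](=[O:7])C(F)(F)F`, is trifluoroacetone, a ketone whose carbonyl carbon C4 is doubly bonded to O7. The product, `C[C@:4]1(C(F)(F)F)[O:7][C:3](=[O:6])[CH:1]=[C:10](C(=O)C(F)(F)F)[O:5]1`, is one molecule that contains every atom of both reactants. Its ring has six atoms, and two of these are oxygen atoms joined through one carbon. Two bonds are new on the product side: O5-C4 and C3-O7. C4-O7 drops to a single bond, O5-C10 drops to a single bond, and C1-C3 drops to a single bond. C10-C1 rises to a double bond. In the product, C4 is bonded to O5, O7, the methyl group and the trifluoromethyl group; these are four different substituents, and the drawing gives this stereocentre one defined configuration. C3 is bonded to O7 and bears O6 as its carbonyl oxygen, which makes it the carbon of an ester group within the ring. C10 is an alkene carbon bonded to O5, and its trifluoroacetyl group lies outside the ring. By reaction energy is meant the difference between the separate, relaxed molecules of the two sides; the energies are electronic, in the gas phase; only the level of the energy changes: the geometries are those of B3LYP-D3(BJ)/def2-SVP. At M06-2X/def2-TZVP this step's reaction energy is -29.3 kcal/mol; at ωB97M-V/def2-TZVP it is -27.8 kcal/mol: the reaction energy shifts by +1.5 kcal/mol. For this class (473 counted steps), the shift has its median at +1.9 kcal/mol; +1.2 kcal/mol to +2.5 kcal/mol holds eight of ten; this step, one of those counted, lies inside that span. For a further step of this class, the reaction energy at ωB97M-V/def2-TZVP is estimated as the one at M06-2X/def2-TZVP plus 1.9 kcal/mol; the margin is 0.7 kcal/mol, that span's farthest reach from its median; it is the shift's spread that the margin measures: how near either level comes to the true value is another matter. For this step the rule yields -29.3 kcal/mol plus 1.9 kcal/mol, that is -27.4 kcal/mol, against -27.8 kcal/mol at ωB97M-V/def2-TZVP, 0.4 kcal/mol away, inside the margin.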